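How high is the barrier of the step `CC(C)C[C:7](=[O:1])/[CH:4]=[CH:2]\[O:6][SiH:5](C)C>>CC(C)C/[C:7]([O:1][SiH:5](C)C)=[CH:4]/[CH:2]=[O:6]`, and how does that number depend on the kind of energy and the level of theory?

Si5 carries two methyl groups and one hydrogen and sits on O6. O6 stands on C2, C2 is double-bonded to C4, and C4 is joined to C7, which bears the carbonyl oxygen O1 and an isobutyl group. In the product Si5 sits on O1, and C2 carries O6 as an aldehyde. O1-Si5 forms and O6-Si5 breaks. C7-C4 and C2-O6 each rise to a double bond, while O1-C7 and C4-C2 each drop to a single bond. As drawn, from left to right, this step is a 1,5-shift of a silyl group between the two oxygens of a silyl enol ether of a 1,3-dicarbonyl compound.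

From the structures one would expect silicon to bridge both oxygens and become five-coordinate. The forecaster reasoned that silicon would accept this readily and that the small groups on it would offer slight resistance. The barrier should then lie below that of any step that breaks a carbon bond. Two effects should oppose each other in the reaction energy. The aldehyde formed at C2 should be a weaker carbonyl than the ketone at C7. The trisubstituted C7-C4 double bond should be better stabilised than the disubstituted C4-C2 one. The forecaster judged that this substitution and the preference of silicon for the more donating oxygen would win slightly and would leave the product a little below the reactant.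

Barriers are counted from the reactant at its lowest located minimum; unless something else is named they are given in electronic energy, in the gas phase, at ωB97M-V/def2-TZVP//B3LYP-D3(BJ)/def2-SVP. The step faces a 7.5 kcal/mol barrier in electronic energy above the reactant at its lowest located minimum at ωB97M-V/def2-TZVP//B3LYP-D3(BJ)/def2-SVP in the gas phase. The blind forecast of 19.0 kcal/mol for the barrier in electronic energy above the reactant at its lowest located minimum at ωB97M-V/def2-TZVP//B3LYP-D3(BJ)/def2-SVP in the gas phase came out 11.5 kcal/mol too high.

With zero-point energy included, the calculation shows a 7.8 kcal/mol barrier in electronic energy with zero-point energy above the reactant at its lowest located minimum at ωB97M-V/def2-TZVP//B3LYP-D3(BJ)/def2-SVP in the gas phase. Enthalpy comes next, with a 7.0 kcal/mol barrier in enthalpy above the reactant at its lowest located minimum at ωB97M-V/def2-TZVP//B3LYP-D3(BJ)/def2-SVP in the gas phase. Free energy brings a 9.6 kcal/mol barrier in free energy (harmonic, 1 atm) above the reactant at its lowest located minimum at ωB97M-V/def2-TZVP//B3LYP-D3(BJ)/def2-SVP in the gas phase. The treatment of low modes after Grimme gives each vibration an entropy between that of a harmonic oscillator and that of a free rotor, closer to the rotor the softer the vibration, while zero-point energy and enthalpy stay harmonic. That treatment yields a 9.0 kcal/mol barrier in free energy (low modes after Grimme, 1 atm) above the reactant at its lowest located minimum at ωB97M-V/def2-TZVP//B3LYP-D3(BJ)/def2-SVP in the gas phase. Changing the standard state brings a 9.6 kcal/mol barrier in free energy (harmonic, 1 M) above the reactant at its lowest located minimum at ωB97M-V/def2-TZVP//B3LYP-D3(BJ)/def2-SVP in the gas phase. The counterpart for the other treatment of low modes is a 9.0 kcal/mol barrier in free energy (low modes after Grimme, 1 M) above the reactant at its lowest located minimum at ωB97M-V/def2-TZVP//B3LYP-D3(BJ)/def2-SVP in the gas phase.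

Now the level of theory. Keeping the structures of the saddle point and of the minima on both sides as B3LYP-D3(BJ)/def2-SVP gave them, the barrier in electronic energy above the reactant at its lowest located minimum in the gas phase is 7.6 kcal/mol at B3LYP-D3(BJ)/def2-SVP, 7.8 kcal/mol at B3LYP/6-31G(d), 8.3 kcal/mol at B3LYP-D3(BJ)/def2-TZVP, 9.9 kcal/mol at M06-2X/6-311+G(d,p) and 7.5 kcal/mol at ωB97M-V/def2-TZVP. Set against the level of the geometries, going from B3LYP-D3(BJ)/def2-SVP to B3LYP/6-31G(d)//B3LYP-D3(BJ)/def2-SVP, in electronic energy in the gas phase, moves the barrier, counted from the reactant at its lowest located minimum, by 0.2 kcal/mol, which counts as about the same. Next, going from B3LYP-D3(BJ)/def2-SVP to B3LYP-D3(BJ)/def2-TZVP//B3LYP-D3(BJ)/def2-SVP, in electronic energy in the gas phase, moves the barrier, counted from the reactant at its lowest located minimum, by 0.7 kcal/mol, which counts as about the same. Finally, going from B3LYP-D3(BJ)/def2-SVP to M06-2X/6-311+G(d,p)//B3LYP-D3(BJ)/def2-SVP, in electronic energy in the gas phase, raises the barrier, counted from the reactant at its lowest located minimum, by 2.3 kcal/mol.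

The step ends on a reaction energy in electronic energy between the minima at the two ends of the path at ωB97M-V/def2-TZVP//B3LYP-D3(BJ)/def2-SVP in the gas phase that comes to 0.2 kcal/mol. It shows a reaction energy in electronic energy between the minima at the two ends of the path at B3LYP-D3(BJ)/def2-SVP in the gas phase that comes to -0.5 kcal/mol. It also has a reaction energy in electronic energy between the separate, relaxed molecules of the two sides at ωB97M-V/def2-TZVP//B3LYP-D3(BJ)/def2-SVP in the gas phase that comes to 0.2 kcal/mol. The blind forecast of -2.0 kcal/mol for the reaction energy in electronic energy between the separate, relaxed molecules of the two sides at ωB97M-V/def2-TZVP//B3LYP-D3(BJ)/def2-SVP in the gas phase came out 2.2 kcal/mol too low.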